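Student: When `C=CC(=C)Cl` meets `C=CC(=O)OCC#N`, which rings can form, and what barrier does each route have?

Tutor: Begin with the ring of six reacting atoms at the transition state. Four of them come from the diene, `Cl[C:3]([CH:8]=[CH2:9])=[CH2:5]`: C5, C3, C8 and C9, with the chlorine on C3. The other two come from the alkene of `N#CCOC(=O)[CH:7]=[CH2:6]`: C7, which carries the ester group, and its methylene end, C6. The two end carbons of the diene, C5 and C9, each need a partner, and there are two ways of pairing them.

In one pairing, C9-C6 and C5-C7 form, as in `Cl[C:3]([CH:8]=[CH2:9])=[CH2:5].N#CCOC(=O)[CH:7]=[CH2:6]>>N#CCOC(=O)[C@H:7]1[CH2:5][C:3](Cl)=[CH:8][CH2:9][CH2:6]1`. The paths to `N#CCOC(=O)[C@@H:7]1[CH2:6][CH2:9][CH:8]=[C:3](Cl)[CH2:5]1` go by the name meta. In the other pairing, C9-C7 and C5-C6 form, as in `Cl[C:3]([CH:8]=[CH2:9])=[CH2:5].N#CCOC(=O)[CH:7]=[CH2:6]>>N#CCOC(=O)[C@@H:7]1[CH2:9][CH:8]=[C:3](Cl)[CH2:5][CH2:6]1`. The paths to `N#CCOC(=O)[C@@H:7]1[CH2:9][CH:8]=[C:3](Cl)[CH2:5][CH2:6]1` go by the name para. In both pairings the remaining ring bonds change in one way: C8-C3 rises to a double bond, while C9-C8, C3-C5 and C6-C7 each drop to a single bond.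

Each pairing comes in an endo and an exo form, with the same bonds changing in both. That makes four paths: exo meta, endo para, endo meta and exo para. To follow them we need a measure of bond change, and here by bond order is meant the Wiberg bond order in the IAO basis, at B3LYP-D3(BJ)/def2-SVP. Now we can put the open questions. How far have the two new bonds come at each transition state? What barrier does each path have? Do the endo and exo forms of a pairing differ, and do the two pairings differ?

Take the exo meta path. Its transition state shows 2.10 Å for C9-C6 and 2.45 Å for C5-C7 at the transition state of the exo meta path, and the two forming bonds have made 35% of their change in bond order on average. As for the energies, what follows is electronic energy at ωB97M-V/def2-TZVP on geometries from B3LYP-D3(BJ)/def2-SVP in the gas phase wherever nothing else is named, with each barrier counted from the separated molecules. For this saddle point the calculation gives a 16.0 kcal/mol barrier in electronic energy above the separated molecules at ωB97M-V/def2-TZVP//B3LYP-D3(BJ)/def2-SVP in the gas phase on the exo meta path.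

Now turn to the endo para path, with the other pairing. Its transition state has 2.55 Å for C9-C7 and 2.05 Å for C5-C6 at the transition state of the endo para path, and the two forming bonds have made 34% of their change in bond order on average. This saddle point comes with a 14.3 kcal/mol barrier in electronic energy above the separated molecules at ωB97M-V/def2-TZVP//B3LYP-D3(BJ)/def2-SVP in the gas phase on the endo para path.

Back in the meta pairing, the endo meta path shows 2.10 Å for C9-C6 and 2.44 Å for C5-C7 at the transition state of the endo meta path, and the two forming bonds have made 35% of their change in bond order on average. Its saddle point comes with a 16.2 kcal/mol barrier in electronic energy above the separated molecules at ωB97M-V/def2-TZVP//B3LYP-D3(BJ)/def2-SVP in the gas phase on the endo meta path.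

The exo para path remains. Its optimised transition state has 2.55 Å for C9-C7 and 2.06 Å for C5-C6 at the transition state of the exo para path, and the two forming bonds have made 35% of their change in bond order on average. The energy of this structure amounts to a 15.1 kcal/mol barrier in electronic energy above the separated molecules at ωB97M-V/def2-TZVP//B3LYP-D3(BJ)/def2-SVP in the gas phase on the exo para path.

So what do the four barriers say when we set them beside each other? Between the two para paths, the barrier in electronic energy above the separated molecules at ωB97M-V/def2-TZVP//B3LYP-D3(BJ)/def2-SVP in the gas phase of the exo para path and that of the endo para path lie 0.8 kcal/mol apart, which counts as about the same. The endo para path and the exo para path lie too close to name a winner. The meta pair has its own comparison: the barrier in electronic energy above the separated molecules at ωB97M-V/def2-TZVP//B3LYP-D3(BJ)/def2-SVP in the gas phase on the endo meta path, 16.2 kcal/mol, and that on the exo meta path, 16.0 kcal/mol, are about the same. Crossing from one pairing to the other, from the endo para path to the endo meta path the barrier in electronic energy above the separated molecules at ωB97M-V/def2-TZVP//B3LYP-D3(BJ)/def2-SVP in the gas phase goes up by 1.9 kcal/mol, from 14.3 kcal/mol to 16.2 kcal/mol. Along a second line across the fork, from the endo para path to the exo meta path the barrier in electronic energy above the separated molecules at ωB97M-V/def2-TZVP//B3LYP-D3(BJ)/def2-SVP in the gas phase goes up by 1.7 kcal/mol, from 14.3 kcal/mol to 16.0 kcal/mol. Between the remaining two, the barrier in electronic energy above the separated molecules at ωB97M-V/def2-TZVP//B3LYP-D3(BJ)/def2-SVP in the gas phase on the exo para path, 15.1 kcal/mol, is lower than that on the endo meta path, 16.2 kcal/mol. The four paths span a range of 1.9 kcal/mol between the lowest and the highest value of the barrier in electronic energy above the separated molecules at ωB97M-V/def2-TZVP//B3LYP-D3(BJ)/def2-SVP in the gas phase in the series.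

What sets the transition states apart? Look at each pair of new bonds in turn, and ask which distance is the shorter. On the para side, C9-C7 at the transition state of the endo para path, 2.55 Å, is longer than C5-C6, 2.05 Å, and C5-C6 at the transition state of the exo para path, 2.06 Å, is shorter than C9-C7, 2.55 Å. On the meta side, C9-C6 at the transition state of the endo meta path, 2.10 Å, is shorter than C5-C7, 2.44 Å, and C9-C6 at the transition state of the exo meta path, 2.10 Å, is shorter than C5-C7, 2.45 Å.

Do the para distances go with the progress of the bonds? At the transition state of the endo para path, C5-C6 is further along than C9-C7, and at the transition state of the exo para path, C5-C6 is further along than C9-C7.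

How evenly do the two new bonds form on each path? In rising order of the synchronicity at the transition state: the endo para path, 0.64, and the exo para path, 0.68, about the same; the endo meta path, 0.76, and the exo meta path, 0.77, about the same.

Where do the saddle points stand along the way from the separated molecules to the ring? The transition state is early in all four paths.

And what of the two ring products at the far side of each path? In rising order of the reaction energy in electronic energy between the separate, relaxed molecules of the two sides at ωB97M-V/def2-TZVP//B3LYP-D3(BJ)/def2-SVP in the gas phase: the exo para path, -48.4 kcal/mol, and the endo meta path, -47.9 kcal/mol, and the endo para path, -47.9 kcal/mol, and the exo meta path, -47.9 kcal/mol, about the same.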